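`FC(F)[C:1]1=[CH:9][C@@H:3](c2ccccc2)[N:4]=[N:2][CH2:8]1`

Start with the ring in the reactant and what hangs on it. It has six atoms: C1, C9, C3, N4, N2 and C8. C1 carries the difluoromethyl group and is drawn with a double bond to C9. C9 carries one hydrogen and links C1 to C3. C3 carries the phenyl ring and one hydrogen, and it is the stereocentre of the molecule. On its other side C3 is bonded to N4. N4 and N2 share a double bond, so the ring holds an azo unit. N2 is bonded to C8, a methylene group, and C8 is also bonded to C1, which completes the ring. The two carbons bonded to nitrogen therefore differ as drawn: C3 bears the phenyl ring and stands next to the alkene carbon C9, while C8 bears only hydrogens besides its ring bonds and stands next to C1, the ring carbon with the difluoromethyl group.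

What does the step do to this ring? As drawn, it runs `FC(F)[C:1]1=[CH:9][C@@H:3](c2ccccc2)[N:4]=[N:2][CH2:8]1>>FC(F)[C:1](/[CH:9]=[CH:3]\c1ccccc1)=[CH2:8].[N:4]#[N:2]`. As drawn, from left to right, this step is a retro-Diels-Alder loss of dinitrogen from a 3,6-dihydropyridazine to a diene.

Which bonds have to change? C3-N4 and C8-N2 break, so two bonds are lost from the ring and the nitrogen pair leaves as a molecule of its own. N2-N4 rises to a triple bond. C3-C9 rises to a double bond, C1-C8 rises to a double bond, and C9-C1 drops to a single bond. In the diene, C8 is a terminal methylene carbon, C1 keeps the difluoromethyl group, and C3 keeps the phenyl ring.

What might one expect from these structures alone? The forecaster reasoned that the two breaking bonds would not be equivalent. Stretching C3-N4 should give a carbon center both benzylic and allylic, with the developing electron density spread over the phenyl ring and the C9-C1 double bond. Stretching C8-N2 should give a much less stabilized center. The forecaster concluded that C3-N4 would change before C8-N2. The forecaster pictured a single transition state with the bond changes running in two stages. The forecaster argued that losing dinitrogen and forming a conjugated diene would make the step strongly exothermic, so the transition state should come early. The forecaster reasoned that the benzylic stabilization at C3 would lower the barrier relative to the unsubstituted case.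

Now to the path, from the reactant end onward. The level is B3LYP-D3(BJ)/def2-SVP in the gas phase and the energies are given in electronic energy, unless something else is named; a barrier is counted from the minimum at the reactant end of the path. By bond order is meant the Wiberg bond order in the IAO basis, by charge the IAO charge.

Where do the atoms of the two breaking bonds stand near the start of the stretch? At 1% of the stretch of the path in which the bonds change the electronic energy at B3LYP-D3(BJ)/def2-SVP in the gas phase is 2.8 kcal/mol above the minimum at the reactant end of the path, with C3-N4 at 1.60 Å (bond order 0.85), C8-N2 at 1.52 Å (0.92).

How high is the saddle point? The climb comes out as a barrier in electronic energy above the minimum at the reactant end of the path at B3LYP-D3(BJ)/def2-SVP in the gas phase that comes to 9.3 kcal/mol. Beside it stands a barrier in electronic energy above the minimum at the reactant end of the path at ωB97M-V/def2-TZVP//B3LYP-D3(BJ)/def2-SVP in the gas phase that comes to 13.6 kcal/mol. On the height of that saddle: the blind forecast of 30.0 kcal/mol for the barrier in electronic energy above the minimum at the reactant end of the path at B3LYP-D3(BJ)/def2-SVP in the gas phase lies 20.7 kcal/mol over the calculated value.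

Where on the stretch does the saddle lie? The transition state lies at 31% of the stretch of the path in which the bonds change. The blind forecast that the transition state would be early holds: judged by how far the bond changes have come, the transition state is early.

Do the two carbon-nitrogen bonds change one after the other, or in the same stretch of the path? C3-N4 is half changed at 33% of the stretch of the path in which the bonds change, and C8-N2 is half changed at 43% of that stretch. Turning to the sequence of the two ruptures, the blind forecast that C3-N4 would change before C8-N2 along the path has the numbers leaning its way: they put C3-N4 ahead, though not by enough on every measure for a firm call. The forecast that the path would run in two stages does not hold: along the path the bonds change in one stage.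

Past the saddle point, the same two bonds and the energy are the things to read. At 50% of the stretch of the path in which the bonds change the electronic energy at B3LYP-D3(BJ)/def2-SVP in the gas phase is 4.3 kcal/mol above the minimum at the reactant end of the path, with C3-N4 at 2.15 Å (bond order 0.26), C8-N2 at 1.94 Å (0.37).

At 50% of that stretch the path is not yet at its end: the energy there lies 37.2 kcal/mol above the minimum at the product end of the path. The step as drawn has a reaction energy of -32.9 kcal/mol in electronic energy between the minima at the two ends of the path at B3LYP-D3(BJ)/def2-SVP in the gas phase.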